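`FC(F)c1ccc[n:6][c:3]1[N:9]=[N+:1]=[N-:8]`

Take the pyridine ring and go round it from the azide group. The azide group is bonded to C3 through N9, and C3 has the ring nitrogen N6 as its neighbour on one side. On the other side of C3 stands a ring carbon that carries the difluoromethyl group, a carbon with one hydrogen and two fluorines. So the azide chain and a ring nitrogen occupy adjacent ring positions, with the fluorinated group next door. Here is the step as drawn: `FC(F)c1ccc[n:6][c:3]1[N:9]=[N+:1]=[N-:8]>>FC(F)c1ccc[n:6]2[n:8][n:1][n:9][c:3]12`.

What can you read off that line? The azide chain runs N9, N1, N8, with a formal plus charge on the central N1 and a formal minus charge on the terminal N8. Which end of the chain reaches the ring? The terminal one: on the right of the arrow N8 is bonded to N6, and N6-N8 is the new bond. N6 has two neighbours on the left, C3 and a ring carbon; on the right it has a third, N8. Follow the chain on the right and you pass from N6 to N8, then N1, then N9, then C3, and C3 is bonded to N6 just as it was on the left. Does anything leave? No: both sides hold the same atoms, so this is a ring closure within one molecule, and the drawn product carries no formal charges. Now count the new ring: it holds four nitrogens and one carbon, so it is five-membered, and it is fused to the six-membered ring. The difluoromethyl group stands unchanged on the right, on the same ring carbon.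

What does it cost to close that ring?

Energies are electronic, at B3LYP-D3(BJ)/def2-SVP; the barrier is counted from the minimum at the reactant end of the path; each number in a solvent rests on single points at the gas-phase geometries and is set against the gas phase; 0.5 kcal/mol or less counts as about the same. For this ring closure the calculation gives a barrier of 20.3 kcal/mol in the gas phase. For acetonitrile, the conductor-like model lowers the barrier by 1.1 kcal/mol; SMD lowers it by 1.9 kcal/mol. For toluene, the conductor-like model lowers the barrier by 0.5 kcal/mol; SMD lowers it by 1.2 kcal/mol: the first counts as about the same as in the gas phase. Acetonitrile leaves the barrier 0.6 kcal/mol below where toluene leaves it, both in the conductor-like model. By charge is meant the IAO charge. The labelled atoms are the ring atoms N6 and C3 and the azide nitrogens N9, N1 and N8, and the bonds that change at them are N6-N8, which forms, and C3-N9 and N1-N8, whose bond orders change. Signs aside, the labelled atoms bear 0.37 e less charge at the transition state than at the reactant end of the path. Take 100 steps computed alike whose labelled atoms bear over 0.10 e less charge, signs aside, at the transition state: acetonitrile in the conductor-like model lowers the barrier in 31 of them, leaves it about the same in 36 and raises it in 33; this step is among the 31 with the lower barrier; in SMD acetonitrile lowers this step's barrier.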